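`C/C(C1OCCO1)=[C:1]1\[CH2:4][C:3](=O)[O:2]1`

Watch two bonds, C4-C3 and O2-C1, as you read the reaction: `C/C(C1OCCO1)=[C:1]1\[CH2:4][C:3](=O)[O:2]1>>CC(C1OCCO1)=[C:1]=[CH2:4].O=[C:3]=[O:2]`. The step drawn here, read from left to right, is a loss of carbon dioxide from a 4-alkylidene beta-lactone to an allene. What does the reactant hold? You find a four-membered lactone ring. Its ring atoms are C1, C4, C3 and O2. C1 is bonded to O2 and C4, and outside the ring it carries a double bond to a carbon bearing a methyl group and a five-membered ring with two oxygen atoms. C4 is a methylene carbon with two hydrogens, bonded to C1 and C3. C3 is the carbonyl carbon of the ester group, and it is bonded to O2. What happens to these atoms? C4-C3 breaks and O2-C1 breaks, and the reactant comes apart into two molecules. What is new in them? C4-C1 rises to a double bond. C1 now bears two double bonds, and C4 is a methylene end. C3-O2 rises to a double bond. C3 now bears two double-bonded oxygens, in carbon dioxide. Both barriers are electronic energies in the gas phase, counted from the reactant at its lowest located minimum, on geometries from B3LYP-D3(BJ)/def2-SVP. The barrier of this step: 47.8 kcal/mol at B3LYP-D3(BJ)/def2-SVP; 45.0 kcal/mol at B3LYP-D3(BJ)/def2-TZVP; the move, -2.8 kcal/mol. Its class, 60 steps computed alike, has a median of -3.6 kcal/mol for that change, with eight of ten from -4.1 kcal/mol to -2.8 kcal/mol: this step lies at the upper edge of that span. What carries over to a next step computed alike is the barrier at B3LYP-D3(BJ)/def2-SVP plus the class's median, with an allowance of 0.8 kcal/mol, as an estimate of the barrier at B3LYP-D3(BJ)/def2-TZVP: the sum lay that near in eight of ten or more of the steps counted. Taken as it is, this step's barrier at B3LYP-D3(BJ)/def2-SVP misses the one at B3LYP-D3(BJ)/def2-TZVP by 2.8 kcal/mol; the class's median added gives a sum of 44.2 kcal/mol, 0.8 kcal/mol away: within the allowance. This step is one of the 60 steps counted. On the same geometries the more reliable ωB97M-V/def2-TZVP gives this step a barrier of 53.0 kcal/mol.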